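`C[c:7]1o[c:9](C)[cH:3][cH:1]1.C[C:2](C1CC1)=[S:4]`

Ring where the bonds change: six atoms, C7, C1, C3, C9, S4 and C2, all labelled in the reaction as drawn, `C[c:7]1o[c:9](C)[cH:3][cH:1]1.C[C:2](C1CC1)=[S:4]>>C[C@:7]12O[C@:9](C)([CH:3]=[CH:1]1)[S:4][C@@:2]2(C)C1CC1`. The step drawn here, read from left to right, is a hetero-Diels-Alder reaction of a diene with a thiocarbonyl compound. Left side, two molecules. The diene is `C[c:7]1[cH:1][cH:3][c:9](C)o1`, a furan with one methyl group on C7 and another on C9; C1 and C3 carry one hydrogen each. Its partner is `C[C:2](=[S:4])C1CC1`, a thioketone: C2 carries a methyl group and a cyclopropyl group and is double-bonded to S4, which has no substituent. Right side, one molecule, `C[C@:9]12[CH:3]=[CH:1][C@:7](C)(O1)[C@:2](C)(C1CC1)[S:4]2`: a bicycle in which the furan oxygen bridges C7 and C9 across a new six-membered ring. New on the product side are two bonds: C7-C2 forms and C9-S4 forms. Gone are three double bonds: C7-C1 drops to a single bond, C3-C9 drops to a single bond and C2-S4 drops to a single bond. C1-C3 rises to a double bond. In the product C7, C9 and C2 each carry four non-hydrogen substituents, and the drawing fixes the configuration at all three. The transition state is exo, with cyclopropyl as the reference group. A single level serves throughout, B3LYP-D3(BJ)/def2-SVP in the gas phase, for geometries and harmonic frequencies too; both reaction energies are differences between the separate, relaxed molecules of the two sides, product side less reactant side; in this class two molecules become one. This step's reaction energy is -4.0 kcal/mol in electronic energy and -1.3 kcal/mol with zero-point energy: a correction of +2.7 kcal/mol. Zero-point energy is what vibrations hold even at absolute zero, and the correction is its change from the reactant side to the product side; one molecule made from two has more vibrations than the two had together. Leaving the class aside and counting all 30,156 computed steps in which two molecules become one, none larger than 28 non-hydrogen atoms, the middle one of the corrections is +4.5 kcal/mol; four in five stay between +3.4 kcal/mol and +5.6 kcal/mol; for a similar step of a class not counted here the rule by the count of molecules says: add 4.5 kcal/mol to its electronic reaction energy; margin 1.1 kcal/mol. That count is mostly of cycloadditions, though, and a whole class of any kind can lie outside its margin. In this one class 160 steps are counted: median correction +3.9 kcal/mol, four fifths of them between +3.1 kcal/mol and +4.7 kcal/mol; the step told here stands under that range. To estimate the reaction energy with zero-point energy of a further step of this class, add 3.9 kcal/mol to its electronic reaction energy and allow a margin of 0.8 kcal/mol (how far that range reaches from its median: at least four in five of the counted steps stay within that margin); the margins told here describe the correction's spread, not the reaction energy's accuracy. This step by the count of molecules: 0.5 kcal/mol, against -1.3 kcal/mol from the calculation, a gap of 1.8 kcal/mol, outside the count's margin of 1.1 kcal/mol. With the class's median instead, -4.0 kcal/mol plus 3.9 kcal/mol makes -0.1 kcal/mol, 1.2 kcal/mol away from the computed -1.3 kcal/mol, outside the class's margin of 0.8 kcal/mol; of the two the class's rule lands nearer.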